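`C[CH-:4][NH+:9]=[CH2:6].N[CH:3]=O`

Reacting atoms as drawn: C4 carries a methyl group, one hydrogen and a formal minus charge, its neighbour N9 carries one hydrogen and a formal plus charge, and C3 carries an amino group, a carbonyl oxygen and H3, all in `C[CH-:4][NH+:9]=[CH2:6].N[CH:3]=O>>C[CH:4]([C:3](N)=O)[NH:9][CH3:6]`. The steps classed with this one are steps that start from two molecules, taken from a public data set and computed anew; they share one pattern of bonds with it: a carbon-carbon bond forms, a carbon-hydrogen bond forms, a carbon-hydrogen bond breaks and a carbon-nitrogen double bond becomes a single bond. Membership goes by the changing bonds and by which of them share an atom, not by what else the molecules bear; the largest member has 10 non-hydrogen atoms.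

Two molecules to keep apart here. The first, `C[CH-:4][NH+:9]=[CH2:6]`, is a chain of C4, N9 and C6, overall neutral, with a bare methylene end at C6 joined to N9 by the drawn double bond. The second, `N[CH:3]=O`, is formamide, and H3 is the hydrogen on its carbonyl carbon. Two bonds form and one breaks. C4-C3 forms, joining the negatively charged carbon of the chain to the carbonyl carbon. C3-H3 breaks, and C6-H3 forms in the same step, which puts H3 on the methylene end. The product, `[CH3:6][NH:9][CH:4](C)[C:3](N)=O`, is an uncharged amide: C4 now bears the methyl group, one hydrogen, N9 and the amide carbon C3, C6 is a methyl group holding the former H3, and N9 is an amine nitrogen with single bonds to C4 and C6.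

Measured from the separated molecules, the two barriers share one level, B3LYP-D3(BJ)/def2-SVP in the gas phase, which also gave geometries and harmonic frequencies; in this class two molecules meet at the saddle point. Zero-point energy is what a molecule's vibrations keep at absolute zero; a barrier takes in its change from starting point to saddle point. With zero-point energy the barrier of this step reads 14.4 kcal/mol, in electronic energy 14.3 kcal/mol: they differ by the correction, +0.1 kcal/mol. -0.9 kcal/mol is the median correction over 64 of the class's steps, and -1.6 kcal/mol to -0.2 kcal/mol holds four in five of them; the step told here lies over that range. A margin of 0.7 kcal/mol around the electronic barrier less 0.9 kcal/mol took in at least four in five of these steps: keep it for a further step. Here: 13.4 kcal/mol with the median correction, 14.4 kcal/mol by the calculation: 1.0 kcal/mol apart, outside the margin.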